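Student: In the change of `[CH2:5]=[C:9]([CH:7]=O)ON` into `NOC1CC1=O`, what happens to each bond along the way, and where does the energy peak?

Start with the list of bonds. Two bonds must be made: C7-C5 forms and C9-H7 forms. One bond must go: C7-H7 breaks. In addition, C9-C5 drops to a single bond. With the labels in place the reaction is `NO[C:9]([CH:7]=O)=[CH2:5]>>NO[CH:9]1[C:7](=O)[CH2:5]1`.

Now read the reactant. C9 carries the oxygen of the aminooxy group, the double bond to the methylene carbon C5, and the aldehyde carbon C7. C7 in turn holds its carbonyl oxygen and H7. In the product C9, C7 and C5 are the three members of a ring, the carbonyl oxygen is still on C7, and the former H7 now stands on C9. So a ring has to close between the two carbons that flank C9, and a hydrogen has to move from C7 to its neighbour C9. The reacting atoms H7, C7, C9 and C5 form a ring of four atoms at the transition state.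

That leaves several open questions. Do the ring closure and the hydrogen shift go side by side, or one after the other? Where on the path does the transition state lie? How high is the barrier?

Two conventions are needed to follow the path. For the energies, unless something else is named, an energy here is an electronic energy at B3LYP-D3(BJ)/def2-SVP in the gas phase, and a barrier is counted from the minimum at the reactant end of the path. For the bonds, bond orders are Wiberg bond orders in the IAO basis.

Take a point near the reactant end and look at two things there: the distance between C5 and C7, and how H7 stands between its two carbons. In the calculation, 24% into the stretch of the path in which the bonds change, the electronic energy at B3LYP-D3(BJ)/def2-SVP in the gas phase stands at 60.0 kcal/mol above the minimum at the reactant end of the path; C9-H7 is 2.13 Å long (bond order 0.01), C7-C5 is 1.84 Å long (0.41), C7-H7 is 1.12 Å long (0.88).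

The question of sequence can now be put directly for the ring bond and the new bond to hydrogen. The computed path shows that along the path C9-H7 lags behind C7-C5. The same question can be asked of the ring bond and the old bond to hydrogen, and here along the path C7-H7 lags behind C7-C5.

Next, where is the top? On this path the transition state comes at 61% of the stretch of the path in which the bonds change.

Now move beyond the top and look at H7 again, this time at both of its distances, and at the length of the ring bond beside them. At this place, 74% into the stretch of the path in which the bonds change, the electronic energy at B3LYP-D3(BJ)/def2-SVP in the gas phase stands at 76.0 kcal/mol above the minimum at the reactant end of the path; C9-H7 is 1.31 Å long (bond order 0.55), C7-C5 is 1.56 Å long (0.85), C7-H7 is 1.41 Å long (0.27).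

What remains is the height of the top itself. The path's own energies give a barrier of 84.6 kcal/mol in electronic energy above the minimum at the reactant end of the path at B3LYP-D3(BJ)/def2-SVP in the gas phase. A second evaluation on the same geometries yields a barrier of 85.8 kcal/mol in electronic energy above the minimum at the reactant end of the path at ωB97M-V/def2-TZVP//B3LYP-D3(BJ)/def2-SVP in the gas phase.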